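`Fc1ccc([C:1]#[N+:7][O-:4])cc1.C[C:5](F)=[CH2:2]>>C[C@:5]1(F)[C:1](c2ccc(F)cc2)=[N:7][O:4][CH2:2]1`

`Fc1ccc([C:1]#[N+:7][O-:4])cc1.C[C:5](C)=[CH2:2]>>C[C:5]1(C)[C:1](c2ccc(F)cc2)=[N:7][O:4][CH2:2]1`

Each of the two reactions drawn here, read from left to right, is a 1,3-dipolar cycloaddition of a nitrile oxide to an alkene.

One thing separates the two drawings: C5 of the alkene bears a fluorine in the fluoro member and a methyl group in the methyl member. Besides that group, C5 bears a methyl group in both members, and its neighbour C2 is a bare methylene end. The other molecule is the same in both: a nitrile oxide, with the chain C1, N7, O4 and a para-fluorophenyl group on C1. That ring fluorine belongs to both members and is not the group that varies.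

Two bonds form in both reactions: C1-C5 joins the nitrile oxide carbon to the substituted alkene carbon, and O4-C2 joins the oxygen to the methylene end. C5-C2 drops to a single bond, and C1-N7, drawn triple in the nitrile oxide, is drawn double in the product. The varied group sits directly on C5, an atom that takes on a new bond to C1.

Each product is a five-membered ring of C1, N7, O4, C2 and C5, with the aryl group on C1. In the fluoro member's product C5 carries fluorine and methyl and is a stereocentre, drawn as one configuration; in the methyl member's product C5 carries two methyl groups.

No lower barrier is named where the two lie within 1.0 kcal/mol; either member's barrier starts from the separated molecules; the barriers are given in electronic energy, all of them at B3LYP-D3(BJ)/def2-SVP; the geometries come from the gas phase for both media. For the fluoro member the barrier in the gas phase is 13.5 kcal/mol, for the methyl member it is 13.2 kcal/mol: the two lie 0.3 kcal/mol apart, too close to call. In a conductor-like polarizable continuum model of acetonitrile one finds a barrier of 15.5 kcal/mol for the fluoro member and of 14.3 kcal/mol for the methyl member; the gap is 1.2 kcal/mol, and the lower barrier is the methyl member's. The change from the gas phase to the conductor-like model of acetonitrile moves the fluoro member's barrier by +2.0 kcal/mol and the methyl member's by +1.1 kcal/mol; the gap between the two, counted as the methyl member's barrier less the fluoro member's, changes from -0.3 kcal/mol to -1.2 kcal/mol, by 0.9 kcal/mol. With 781 pairs of 884 reactions of this class counted, a gap moves by 0.3 kcal/mol in the median where a barrier moves by 1.6 kcal/mol (sizes alone), and by 0.7 kcal/mol or less in eight pairs of ten; 445 of the pairs have a gap that is called in the gas phase: in the conductor-like model of acetonitrile the order is kept in 388 of these, turned round in 1 and too close to call in 56; the count takes in this pair too. For a further pair of this class, the gap in the gas phase stands for the gap in the conductor-like model of acetonitrile, give or take 0.7 kcal/mol in eight cases of ten; a single barrier is another matter: its median move, 1.6 kcal/mol, is at least twice the gap's, 0.3 kcal/mol; these numbers are on the change of medium alone, not on how true the continuum model is. The gap of this pair moves by 0.9 kcal/mol, which lies beyond the 0.7 kcal/mol that covers eight cases of ten; too close to call in the gas phase, the pair's order is called in the conductor-like model of acetonitrile: the methyl member has the lower barrier.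

How often such an estimate holds was counted on some computed cases of the class; for further cases it may hold less often.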